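Let us start with what hangs on the atoms that are going to react. On the board we have `CCC(=O)[N-:9][N+:4](C)=[CH2:7]`. N9 carries the formal negative charge and the propanoyl group. N4 carries the formal positive charge and a methyl group, and it is double-bonded to C7, a bare methylene end. Beside it we draw `FC(F)C[C:3]#[CH:5]`, with a triple bond between C3 and C5. C5 bears one hydrogen, and C3 bears the difluoroethyl arm.

The ends that can meet are N9 and C7 on one molecule, C3 and C5 on the other. We can join them in two ways, and we name each way by where the substituted alkyne carbon lands. On the substituted carbon at carbon path the new bonds are C7-C3 and N9-C5, as drawn in `CCC(=O)[N-:9][N+:4](C)=[CH2:7].FC(F)C[C:3]#[CH:5]>>CCC(=O)[N:9]1[N:4](C)[CH2:7][C:3](CC(F)F)=[CH:5]1`. On the substituted carbon at nitrogen path the new bonds are C7-C5 and N9-C3, and the product is `CCC(=O)[N:9]1[C:3](CC(F)F)=[CH:5][CH2:7][N:4]1C`. Either way the drawn product holds a five-membered ring. On both paths C7-N4 drops to a single bond, and the triple bond between C3 and C5 becomes a double bond.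

From the structures one would expect N9 to be the electron-rich end of its molecule despite the acyl group. The forecaster reasoned that the difluoroethyl arm would weight the accepting orbital of the alkyne toward C5. It reasoned that N9 and C5 would then be the natural pair, with C7 and C3 closing the ring. The forecaster expected that the substituted carbon at carbon path would have the lower barrier, and it guessed a figure for the gap.

Energies are given in electronic energy at ωB97M-V/def2-TZVP//B3LYP-D3(BJ)/def2-SVP in the gas phase and a barrier is counted from the separated molecules, unless something else is named. The blind forecast that the substituted carbon at carbon path would have the lower barrier does not hold: the barrier in electronic energy above the separated molecules at ωB97M-V/def2-TZVP//B3LYP-D3(BJ)/def2-SVP in the gas phase on the substituted carbon at carbon path, 12.7 kcal/mol, is higher than that on the substituted carbon at nitrogen path, 8.3 kcal/mol. The blind forecast of 2.0 kcal/mol for the gap by which the substituted carbon at carbon path would lie below the other, both barriers taken in electronic energy above the separated molecules at ωB97M-V/def2-TZVP//B3LYP-D3(BJ)/def2-SVP in the gas phase, came out 6.4 kcal/mol too large.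

Now we walk each path to its saddle point. A note for the board: the charges are IAO charges and the bond orders are of Wiberg's kind, in the IAO basis, at B3LYP-D3(BJ)/def2-SVP. Take the pairing of C7 with C3 and N9 with C5, where the optimised structure shows lengths of 2.26 Å for C7-C3 and 2.26 Å for N9-C5 at the transition state of the substituted carbon at carbon path. Now the pairing of C7 with C5 and N9 with C3, which shows lengths of 2.11 Å for C7-C5 and 2.51 Å for N9-C3 at the transition state of the substituted carbon at nitrogen path. Looking at that second structure, at the transition state of the substituted carbon at nitrogen path, C7-C5 is further along than N9-C3. As for where the saddle points sit on the way to the rings, the transition state is early in both paths.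

Setting the two barriers side by side, the calculation has it that the barrier in electronic energy above the separated molecules at ωB97M-V/def2-TZVP//B3LYP-D3(BJ)/def2-SVP in the gas phase of the substituted carbon at nitrogen path lies 4.4 kcal/mol below that of the substituted carbon at carbon path. The substituted carbon at nitrogen path is favoured over the substituted carbon at carbon path, of the paths computed.

What differs between the two saddle points? We go round the reacting atoms one at a time, beginning at the methylene end, where the charge on C7 at the transition state of the substituted carbon at carbon path, -0.15 e, and that at the transition state of the substituted carbon at nitrogen path, -0.16 e, are about the same. Moving to the alkyne carbons, we write down C3 with a charge of -0.10 e at the transition state of the substituted carbon at carbon path and C5 with a charge of -0.17 e. Opposite them on the board stand C5 with a charge of -0.23 e at the transition state of the substituted carbon at nitrogen path and C3 with a charge of -0.01 e. At the acylated nitrogen, the charge on N9 at the transition state of the substituted carbon at nitrogen path, -0.36 e, is more negative than that at the transition state of the substituted carbon at carbon path, -0.30 e.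

Does the charge on N9 at the saddle point go along with the barrier in this pair?

In this pair the lower barrier in electronic energy above the separated molecules at ωB97M-V/def2-TZVP//B3LYP-D3(BJ)/def2-SVP in the gas phase goes with the more negative charge on N9 at the transition state.

Now the reaction energies. Over the whole of each path, the calculation has it that the reaction energy in electronic energy between the separate, relaxed molecules of the two sides at ωB97M-V/def2-TZVP//B3LYP-D3(BJ)/def2-SVP in the gas phase on the substituted carbon at carbon path, -64.5 kcal/mol, is higher than that on the substituted carbon at nitrogen path, -66.5 kcal/mol. We finish with the pair of barriers from the calculation that supplied the geometries: the barrier in electronic energy above the separated molecules at B3LYP-D3(BJ)/def2-SVP in the gas phase on the substituted carbon at carbon path, 6.9 kcal/mol, is higher than that on the substituted carbon at nitrogen path, 2.6 kcal/mol.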